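`Br[C:1]#[N+:5][O-:6].O=C(c1ccco1)[CH:4]=[CH2:2]`

What can be read off the drawings before any number is asked for? One molecule is a linear chain of three atoms, C1, N5 and O6, with a bromine on C1 and formal charges on N5 and O6. The other is a vinyl ketone: C2 is the terminal methylene carbon, C4 the inner alkene carbon, and C4 bears a carbonyl group that is in turn attached to a furan ring. To fix the names, partner A is `[O-:6][N+:5]#[C:1]Br`, which bears C1, N5 and O6, and partner B is `[CH2:2]=[CH:4]C(=O)c1ccco1`, which bears C2 and C4. In the product C1-C4 forms and O6-C2 forms, so a ring closes from C1, N5, O6, C2 and C4. The path studied is the one in which the ketone's carbonyl group is s-cis to the reacting double bond.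

What would one expect from this alone? The forecaster reasoned that the ketone should make C2 the electrophilic end of the alkene, which would suit O6. It thought that C1 would find the substituted C4 a poorer partner, so the barrier should lie above those of the most reactive additions of this kind. The forecaster argued that the carbon end of the three-atom chain should begin bonding at longer range, so C1-C4 was expected to be the further developed of the two new bonds. The forecaster judged that the ketone would shrink that lead but would keep its direction.

How long are the two new bonds at the saddle point? The optimised structure has lengths of 2.32 Å for C1-C4 and 2.24 Å for O6-C2 at the transition state. The forecast of 2.20 Å for C1-C4 is 0.12 Å shorter than the calculated value and counts as a hit. For the oxygen end, the forecast of 2.35 Å for O6-C2 is 0.11 Å longer than the calculated value and counts as a hit.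

Lengths of unlike bonds are hard to set side by side; what does the bonding itself say? A convention is needed: bond orders are Wiberg bond orders in the IAO basis and charges are IAO charges, at B3LYP-D3(BJ)/def2-SVP. By that yardstick C1-C4 stands at 24% of its change in bond order at the transition state, and O6-C2 stands at 26% of its change in bond order. On the question of which bond is further along, the blind forecast that C1-C4 would be further along than O6-C2 at the transition state does not hold: at the transition state, O6-C2 and C1-C4 are about equally far along.

Where between the two ends of the path does this point lie? In the calculation this is an early transition state.

Which partner passes electrons to the other? The computed answer is a net charge of -0.01 e on partner A at the transition state.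

Only now the height. Energies need their terms stated: the level is PBE0-D3(BJ)/def2-TZVP//B3LYP-D3(BJ)/def2-SVP in the gas phase and the energies are given in enthalpy, unless something else is named; a barrier is counted from the separated molecules. The climb comes out as a barrier in enthalpy above the separated molecules at PBE0-D3(BJ)/def2-TZVP//B3LYP-D3(BJ)/def2-SVP in the gas phase that comes to 5.4 kcal/mol. Where does the step end? It ends with a reaction energy of -50.6 kcal/mol in enthalpy between the separate, relaxed molecules of the two sides at PBE0-D3(BJ)/def2-TZVP//B3LYP-D3(BJ)/def2-SVP in the gas phase. The blind forecast of 12.5 kcal/mol for the barrier in enthalpy above the separated molecules at PBE0-D3(BJ)/def2-TZVP//B3LYP-D3(BJ)/def2-SVP in the gas phase lies 7.1 kcal/mol over the calculated value.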